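`C1CC(S[C:2]([O:8][CH2:7][CH:1]=[CH2:5])=[S:6])C1`

S6-C5 has to be made and O8-C7 has to be broken in `C1CC(S[C:2]([O:8][CH2:7][CH:1]=[CH2:5])=[S:6])C1>>C1CC(S[C:2](=[O:8])[S:6][CH2:5][CH:1]=[CH2:7])C1`. Start with the left side, `[CH2:5]=[CH:1][CH2:7][O:8][C:2](=[S:6])SC1CCC1`. The allyl chain hangs on O8: O8 carries C7, C7 carries C1, and C1 is double bonded to C5. C2 is bonded to O8, double bonded to S6, and also bears another sulfur, which holds a ring of four carbons. Neither that sulfur nor the ring changes a bond as drawn.

Now the right side, `[CH2:7]=[CH:1][CH2:5][S:6][C:2](=[O:8])SC1CCC1`. C5 sits on S6, and C1 is double bonded to C7. The chain is attached by its other end, with O8 letting go of C7 and S6 taking up C5. As drawn, S6-C2 drops to a single bond and C2-O8 rises to a double bond. In the chain, C1-C5 drops to a single bond and C7-C1 rises to a double bond. The three carbons C7, C1 and C5 stay joined on both sides, and C2 keeps both O8 and S6.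

The step drawn here, read from left to right, is a concerted [3,3] rearrangement of an O-allylic thiono compound to the S-allylic thiolo compound.

That much comes from the drawings alone. What is open is what the path does between the two structures. For the energies, unless something else is named, an energy here is an electronic energy at B3LYP-D3(BJ)/def2-SVP in the gas phase, and a barrier is counted from the minimum at the reactant end of the path. Bond orders are Wiberg bond orders in the IAO basis.

Take S6-C5 and O8-C7: at 1% of the stretch of the path in which the bonds change the electronic energy at B3LYP-D3(BJ)/def2-SVP in the gas phase is 14.7 kcal/mol above the minimum at the reactant end of the path, with S6-C5 at 2.83 Å (bond order 0.05), O8-C7 at 1.50 Å (0.84).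

Where does the transition state lie? The transition state comes at 36% of the stretch of the path in which the bonds change. There S6, C2, O8, C7, C1 and C5 form a ring of six atoms, lying roughly as in the boat form of cyclohexane.

How high is the climb? The calculation gives a barrier of 25.9 kcal/mol in electronic energy above the minimum at the reactant end of the path at B3LYP-D3(BJ)/def2-SVP in the gas phase. Next to it stands a barrier of 31.2 kcal/mol in electronic energy above the minimum at the reactant end of the path at ωB97M-V/def2-TZVP//B3LYP-D3(BJ)/def2-SVP in the gas phase.

Is the transition state early, central or late? The two forming and breaking bonds have made 42% of their change in bond order at the transition state, on average: by that measure (under 40% early, over 60% late) it is central; where it lies on the way, in per cent of the stretch, is another measure. The path runs in one stage.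

At the transition state, S6-C5 and O8-C7 are the bonds to read: at 36% of the stretch of the path in which the bonds change the electronic energy at B3LYP-D3(BJ)/def2-SVP in the gas phase is 25.9 kcal/mol above the minimum at the reactant end of the path, with S6-C5 at 2.58 Å (bond order 0.30), O8-C7 at 1.91 Å (0.41).

The point at 36% of that stretch is not the path's end: its energy stands 37.2 kcal/mol above the minimum at the product end of the path. For the step the calculation has a -11.3 kcal/mol reaction energy in electronic energy between the minima at the two ends of the path at B3LYP-D3(BJ)/def2-SVP in the gas phase.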